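What becomes of each atom in this step, and which bonds are new on the product side?

Start with the drawing and with the groups on the atoms that react: `COC(=O)[c:8]1[n:6][n:4][cH:11][n:9][n:1]1.c1csc([C:3]#[CH:2])c1>>COC(=O)[C@@:8]12[N:6]=[N:4][C@@H:11]([N:9]=[N:1]1)[C:3](c1cccs1)=[CH:2]2`. A methyl ester group sits on C8, and a hydrogen sits on C11. C8 and C11 stand opposite each other in a six-membered ring of two carbons and four nitrogens, with two nitrogens between them on each side: N1 and N6 are the neighbours of C8, and N4 and N9 are the neighbours of C11. The other molecule is a terminal alkyne. C2 carries a hydrogen, and C3 carries a thiophene ring, joined through the ring carbon next to sulfur.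

The step drawn here, read from left to right, is a Diels-Alder reaction of an azine with an alkyne.

The left side holds two separate molecules, the azine and the alkyne; the right side holds one bicyclic molecule. Two bonds are new on the product side: C8-C2 and C11-C3. C2, the alkyne carbon with the hydrogen, is now tied to the ring carbon with the ester group. C3, the alkyne carbon with the thiophene ring, is tied to the ring carbon with the hydrogen. No bond is gone altogether. In the former azine ring, C8-N1, C8-N6, N4-C11 and N9-C11 each drops to a single bond, while N1-N9 and N6-N4 each rises to a double bond. C2-C3 drops to a double bond. C8 and C11 are now the two bridgehead carbons, linked by three bridges of two atoms each: N1 and N9, N6 and N4, C2 and C3.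

Each reaction energy is taken between the separate, relaxed molecules of the two sides; both levels are run on one set of geometries, from B3LYP-D3(BJ)/def2-SVP; all energies are electronic energies in the gas phase. From M06-2X/def2-TZVP to ωB97M-V/def2-TZVP this step's reaction energy goes from -41.6 kcal/mol to -44.7 kcal/mol: the reaction energy shifts by -3.1 kcal/mol. Within the class, over 182 counted steps, the median shift is -3.1 kcal/mol and eight of ten fall between -4.0 kcal/mol and -2.2 kcal/mol; this step, one of those counted, lies inside that span. Given a further step of the class, the reaction energy at ωB97M-V/def2-TZVP is estimated as the one at M06-2X/def2-TZVP less 3.1 kcal/mol, give or take 0.9 kcal/mol, as far as that span reaches from the median; such a margin covers the move from one level to the other and says nothing of the error left at the second. Worked on this step, -41.6 kcal/mol less 3.1 kcal/mol makes -44.7 kcal/mol: the value at ωB97M-V/def2-TZVP, to the tenth; if the 3.1 kcal/mol is left out, the gap comes to 3.1 kcal/mol.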